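What could the forecaster see? Two drawn molecules, the labels on the reacting atoms, the list of bonds that change. It saw no geometry, no energy, no charge. I start from the same place.

I read the structures. Partner A is `[CH2:5]=[CH:6]/[CH:8]=[CH:9]/N(C)C`, which bears C5, C6, C8 and C9, and partner B is `C/[CH:2]=[CH:7]/C#N`, which bears C2 and C7. In partner A the dimethylamino group stands on C9, and C5 is the methylene end of the chain. In partner B the cyano group stands on C7 and a methyl group stands on C2. Two new bonds are drawn in the product `C[C@H:2]1[C@H:7](C#N)[CH2:5][CH:6]=[CH:8][C@@H:9]1N(C)C`. C5-C7 forms. C9-C2 forms. That closes a ring of six atoms. Within it C6-C8 rises to a double bond. C5-C6 drops to a single bond, C8-C9 drops to a single bond, and C7-C2 drops to a single bond.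

Now the forecaster's reasoning, kept short. The forecaster thought of the dimethylamino group as a strong donor and of the cyano group as a strong acceptor. It reasoned that such a pairing should polarise the addition. The two new bonds would then be of unequal length at the transition state. The forecaster pictured C9-C2 as the shorter contact, and it expected C5-C7 to stay the longer one. It thought that the substituents on C9 and C2 would stretch C9-C2 somewhat. The forecaster reasoned that the donor should keep the barrier low for an addition of this kind, and it expected the methyl group on C2 to add a bit. With one bond advanced and the other hardly started, the transition state should be early, in the forecaster's view.

I turn to the optimised saddle point. It is endo, and the reacting atoms form a ring of six atoms. It carries a single imaginary frequency of 502i cm-1. I take the methylene end of partner A, where I find C5-C7 measuring 2.12 Å at the transition state. On that contact, the forecast of 2.75 Å for C5-C7 was 0.63 Å too long.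

Next the bond at the carbon with the dimethylamino group. The same structure has C9-C2 measuring 2.28 Å. The forecast of 2.15 Å for C9-C2 was 0.13 Å too short, which counts as a hit. But the guess that C9-C2 would be the shorter contact does not hold: C5-C7 is the shorter one.

How do the partners share electrons here? I need a convention for that: the charges are IAO charges and the bond orders are of Wiberg's kind, in the IAO basis, at B3LYP-D3(BJ)/def2-SVP. Between the two molecules, partner A has given up 0.14 e of charge at the transition state. The frontier orbitals go with that direction of flow, because the gap from the HOMO of partner A to the LUMO of partner B at B3LYP-D3(BJ)/def2-SVP, 3.5 eV, is smaller than the gap from the HOMO of partner B to the LUMO of partner A at B3LYP-D3(BJ)/def2-SVP, 7.4 eV.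

What does it cost to reach this point? A convention again: unless something else is named, an energy here is an electronic energy at ωB97X-D/def2-TZVP on geometries from B3LYP-D3(BJ)/def2-SVP in the gas phase, and a barrier is counted from the separated molecules. I split the cost at the level of the geometry. The 21.7 kcal/mol of electronic energy to distort partner A, the 14.8 kcal/mol of electronic energy to distort partner B and the electronic interaction energy of -18.9 kcal/mol between them add up to the barrier of 17.6 kcal/mol in electronic energy above the separated molecules at B3LYP-D3(BJ)/def2-SVP in the gas phase. Then I step to the level that the forecaster was asked about. There the climb comes out as a barrier in electronic energy above the separated molecules at ωB97X-D/def2-TZVP//B3LYP-D3(BJ)/def2-SVP in the gas phase that comes to 24.3 kcal/mol. For this height, the blind forecast of 16.0 kcal/mol for the barrier in electronic energy above the separated molecules at ωB97X-D/def2-TZVP//B3LYP-D3(BJ)/def2-SVP in the gas phase was 8.3 kcal/mol too low.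

And beyond the saddle point? The product side lies at a reaction energy of -35.4 kcal/mol in electronic energy between the separate, relaxed molecules of the two sides at ωB97X-D/def2-TZVP//B3LYP-D3(BJ)/def2-SVP in the gas phase.

One question is left: how far along does the saddle point stand? I go bond by bond. C5-C7 has made 43% of its change in bond order at the transition state. C9-C2 has made 36% of its change in bond order. Over both, on average the two forming bonds stand at 39% of their change in bond order. As to the place of the saddle point on the path, the blind forecast that the transition state would be early holds: this is an early transition state.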